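Question: how high is the barrier for `C[O:4][C:6](=O)[CH:5](O)[OH:8]>>C[O:4][C@@H:5](O)[C:6](=O)[OH:8]`, and what does its transition state look like?

The forecaster thought at once of a swap of two oxygen substituents between neighbouring carbons. The forecaster reasoned that nothing is gained or lost overall, so the two sides should lie close in energy. It reasoned that the transition state should hold all four reacting atoms partly bonded at once. Breaking two carbon-oxygen bonds together was expected to be costly, and the bridging oxygens were expected to overlap poorly. The forecaster thought that the carbonyl group next to the departing methoxy oxygen could take up some positive character. It reasoned likewise that the remaining hydroxyl group on the other carbon could support charge building there. The barrier should therefore be eased somewhat, but the forecaster expected it to stay very large. The forecaster argued that a near-zero energy change and two coupled migrations of like character should give a central transition state. The two bonds at the carbonyl carbon were expected to be stretched to one common intermediate length.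

Now the structures as drawn. In the reactant `C[O:4][C:6](=O)[CH:5](O)[OH:8]` the methoxy oxygen O4 is bonded to the carbonyl carbon C6, and the hydroxyl oxygen O8 is bonded to C5, which carries a further hydroxyl group. In the product `C[O:4][C@@H:5](O)[C:6](=O)[OH:8]` the two oxygens have exchanged carbons. C5-O4 forms and C6-O8 forms. C5-O8 breaks and C6-O4 breaks. The four reacting atoms make a ring of four at the saddle point.

For the geometry of that ring the calculation gives lengths of 2.21 Å for C5-O4 and 1.49 Å for C6-O8 and 2.23 Å for C5-O8 and 1.48 Å for C6-O4 at the transition state. A word on definitions: charges are IAO charges and bond orders are Wiberg bond orders in the IAO basis, at B3LYP-D3(BJ)/def2-SVP on the data set's geometries. At the carbonyl carbon the calculation finds a bond order of 0.76 for C6-O8 at the transition state and a bond order of 0.77 for C6-O4. At C5 it finds a bond order of 0.15 for C5-O4 and a bond order of 0.19 for C5-O8. On how far each forming bond has come: C5-O4 has made 14% of its change in bond order, and C6-O8 has made 67% of its change in bond order. For the breaking pair, C5-O8 has made 83% of its change in bond order, and C6-O4 has made 31% of its change in bond order. Over the whole ring, the four forming and breaking bonds have made 49% of their change in bond order on average. The charges at the two carbons come out as a charge of 0.25 e on C5 and a charge of 0.55 e on C6.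

The next question is the height of the saddle point. As a convention, barriers are counted from the reactant as the data set optimised it on its own; unless something else is named they are given in electronic energy, in the gas phase, at B3LYP-D3/TZVP. The energies are the RGD1 data set's own, at B3LYP-D3/TZVP; the set assigned the saddle point to this reaction with a trained classifier and reports no path followed from it at a DFT level; bond orders and charges are ours, at B3LYP-D3(BJ)/def2-SVP on the data set's geometries. The calculation gives a 70.8 kcal/mol barrier in electronic energy at B3LYP-D3/TZVP in the gas phase (above the reactant as the data set optimised it on its own). For the two sides against each other it gives a reaction energy in electronic energy at B3LYP-D3/TZVP in the gas phase (between the molecules of the two sides, each as the data set optimised it on its own) that comes to 0.4 kcal/mol. The way back has a 70.4 kcal/mol reverse barrier in electronic energy at B3LYP-D3/TZVP in the gas phase (above the product as the data set optimised it on its own).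

Now the verdicts, item by item. On the barrier: the blind forecast of 58.0 kcal/mol for the barrier in electronic energy at B3LYP-D3/TZVP in the gas phase (above the reactant as the data set optimised it on its own) came out 12.8 kcal/mol too low. On the position of the transition state: the blind forecast that the transition state would be central holds: the transition state is central. On the forming bond at the carbonyl carbon: the blind forecast of 1.95 Å for C6-O8 at the transition state came out 0.46 Å too long. On the breaking bond at the same carbon: the forecast of 1.95 Å for C6-O4 came out 0.47 Å too long.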